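`[H]/N=[CH:4]\[C:1](=C)/[N:9]=[C:2](\C)CN`

Before trusting any barrier, it pays to ask what moves. At the saddle point the reacting atoms C1, C4 and N9 form a ring of three atoms. The starting structure is `[H]/N=[CH:4]\[C:1](=C)/[N:9]=[C:2](\C)CN`. In it C1 carries a terminal methylene group, the imine carbon C4 and the nitrogen N9, and N9 is doubly bonded to C2. The structure at the other end is `[H]/N=[CH:4]\[N+:9]([C-:1]=C)=[C:2](\C)CN`. Reading one against the other, the C1-C4 bond breaks and the C4-N9 bond forms, so the imine carbon migrates from C1 to the neighbouring nitrogen. As drawn, N9 then holds three partners and a formal positive charge, while C1 keeps two partners and a formal negative charge.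

What has to be known next? How high is the climb to that three-membered arrangement, how high does the charge-separated structure lie, and how much does each number depend on the level that supplies it?

An energy means nothing until its convention is fixed: what follows is electronic energy at B3LYP-D3(BJ)/def2-SVP in the gas phase wherever nothing else is named, with each barrier counted from the minimum at the reactant end of the path. For the geometry's own level the calculation gives a barrier of 75.2 kcal/mol in electronic energy above the minimum at the reactant end of the path at B3LYP-D3(BJ)/def2-SVP in the gas phase. For the other end of the path it gives a reaction energy in electronic energy between the minima at the two ends of the path at B3LYP-D3(BJ)/def2-SVP in the gas phase that comes to 61.4 kcal/mol.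

Does the number survive a change of level? The structures stay as they were optimised, and two further levels are asked in turn. With the next level in turn, the calculation gives a barrier of 77.1 kcal/mol in electronic energy above the minimum at the reactant end of the path at M06-2X/def2-TZVP//B3LYP-D3(BJ)/def2-SVP in the gas phase. Against the starting level, in electronic energy in the gas phase, the change from B3LYP-D3(BJ)/def2-SVP to M06-2X/def2-TZVP//B3LYP-D3(BJ)/def2-SVP raises the barrier, counted from the minimum at the reactant end of the path, by 1.8 kcal/mol. For the product side the calculation gives a reaction energy in electronic energy between the minima at the two ends of the path at M06-2X/def2-TZVP//B3LYP-D3(BJ)/def2-SVP in the gas phase that comes to 63.1 kcal/mol.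

And the remaining level? There the calculation gives a barrier of 80.2 kcal/mol in electronic energy above the minimum at the reactant end of the path at ωB97M-V/def2-TZVP//B3LYP-D3(BJ)/def2-SVP in the gas phase. For the product side it gives a reaction energy in electronic energy between the minima at the two ends of the path at ωB97M-V/def2-TZVP//B3LYP-D3(BJ)/def2-SVP in the gas phase that comes to 64.3 kcal/mol. As for the barrier's displacement, in electronic energy in the gas phase, the change from B3LYP-D3(BJ)/def2-SVP to ωB97M-V/def2-TZVP//B3LYP-D3(BJ)/def2-SVP raises the barrier, counted from the minimum at the reactant end of the path, by 5.0 kcal/mol.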